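A: The first thought on seeing `[H]/N=[C:7](/C[C:3](=O)[NH:8]C)[C:9]#C>>[H]/N=[C:7](/C[C:3](=O)[C:9]#C)[NH:8]C` is of a swap: two groups trade places between two carbon centres.

B: Which groups, and which centres?

A: Read the labels. In the reactant the alkynyl carbon C9 sits on C7, and in the product it sits on C3. The nitrogen N8, with its methyl group, sits on C3 in the reactant and on C7 in the product. A methylene carbon joins C7 and C3 on both sides.

B: So which bonds change?

A: C3-C9 forms and N8-C7 forms, while C7-C9 breaks and N8-C3 breaks. At the transition state the reacting atoms C3, C9, C7 and N8 form a ring of four atoms.

B: What did the forecaster make of that array?

A: The forecaster pictured a tight bicyclic arrangement bridged by the methylene carbon. It reasoned that both migrating groups would have to sit roughly midway between the two centres at once.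

B: What would that cost?

A: The forecaster judged the alkynyl carbon to be a poor bridging atom. It thought the amide nitrogen would have to give up its conjugation with the carbonyl group. Some relief might come from the imine nitrogen and the carbonyl oxygen. Two strong sigma bonds would still have to be partly cleaved at once. From these costs the forecaster inferred a definite figure for the barrier.

B: And the geometry of the saddle point?

A: The forecaster expected C3-C9 to be stretched well beyond a normal carbon-carbon bond. It expected N8-C3 to be stretched as well, though partly held by the carbonyl group. The forecaster judged reactant and product to be of broadly similar stability. It concluded that the transition state should lie centrally.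

B: Now the calculation. Begin with the new carbon-carbon bond at the saddle point.

A: The optimised structure has C3-C9 at 2.41 Å at the transition state. The forecast of 2.10 Å for C3-C9 is 0.31 Å shorter than the calculated value.

B: And the bond to the carbonyl carbon that has to go?

A: Here the path offers N8-C3 at 1.37 Å at the reactant end of the path and N8-C3 at 1.59 Å at the transition state. The forecast of 1.90 Å for N8-C3 is 0.31 Å longer than the calculated value.

B: The other two bonds at that point?

A: They stand as N8-C7 at 1.61 Å and C7-C9 at 2.14 Å. For scale, the path also holds N8-C7 at 1.38 Å at the product end of the path and C7-C9 at 1.44 Å at the reactant end of the path.

B: How far has each bond come?

A: By bond order is meant the Wiberg bond order in the IAO basis, by charge the IAO charge, at B3LYP-D3(BJ)/def2-SVP. In those terms, C3-C9 has covered 14% of the way to its product bond order at the transition state, and N8-C7 has covered 63% of the way to its product bond order. For the two bonds that break, C7-C9 has covered 70% of the way to its product bond order, and N8-C3 has covered 39% of the way to its product bond order. The same structure carries a synchronicity of 0.71 at the transition state. On average the four forming and breaking bonds stand at 47% of their change in bond order at the transition state. The blind forecast that the transition state would be central holds: the saddle point is central.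

B: In what sequence do the bonds move along the path?

A: The path runs in one stage. Along the path C7-C9 and N8-C7 change together, and along the path N8-C7 changes before C3-C9.

B: What happens to the charges on the two carbons that lose their bond to each other?

A: For the alkynyl carbon the calculation has a charge of -0.06 e on C9 at the reactant end of the path and a charge of -0.38 e on C9 at the transition state. Its old partner shows a charge of 0.18 e on C7 at the reactant end of the path and a charge of 0.29 e on C7 at the transition state.

B: That leaves the energy.

A: Unless something else is named, an energy here is an electronic energy at ωB97M-V/def2-TZVP on geometries from B3LYP-D3(BJ)/def2-SVP in the gas phase, and a barrier is counted from the minimum at the reactant end of the path. Between the two ends the calculation has a reaction energy of 11.1 kcal/mol in electronic energy between the minima at the two ends of the path at ωB97M-V/def2-TZVP//B3LYP-D3(BJ)/def2-SVP in the gas phase. At this level the product end lies further above the reactant end than the forecast of broadly similar stability suggested. The climb to the saddle point comes out as a barrier in electronic energy above the minimum at the reactant end of the path at ωB97M-V/def2-TZVP//B3LYP-D3(BJ)/def2-SVP in the gas phase that comes to 90.7 kcal/mol. The blind forecast of 55.0 kcal/mol for the barrier in electronic energy above the minimum at the reactant end of the path at ωB97M-V/def2-TZVP//B3LYP-D3(BJ)/def2-SVP in the gas phase lies 35.7 kcal/mol under the calculated value.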